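`c1cc(C2CCC2)c[n:7]c1.[CH2:8]1[O:1][O:4]1`

N7 sits in a six-membered pyridine ring between two ring carbons, and each of these two carbons bears a hydrogen. The cyclobutyl group stands on the ring carbon next to one of those two neighbours, joined through a single carbon-carbon bond. In the other molecule, O1 and O4 are bonded to each other and each is bonded to the methylene carbon C8, which closes a three-membered ring.

The reaction as drawn is `c1cc(C2CCC2)c[n:7]c1.[CH2:8]1[O:1][O:4]1>>c1cc(C2CCC2)c[n+:7]([O-:1])c1.[CH2:8]=[O:4]`.

As drawn, from left to right, this step is an oxidation of a pyridine at nitrogen to its N-oxide by a dioxirane.

Which bonds change between the labelled atoms? The new bond is N7-O1. O1-O4 breaks and O1-C8 breaks, and all three of these bonds share O1. O4-C8 rises to a double bond.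

What is new in the products? N7 now bears a formal positive charge, and O1, bonded to N7 alone, bears a formal negative charge. O4 and C8 form a separate molecule, formaldehyde.

On geometries from B3LYP-D3(BJ)/def2-SVP throughout: electronic energies in the gas phase, with barriers from the separated molecules.

This step's barrier reads 9.2 kcal/mol at B3LYP-D3(BJ)/def2-SVP and 9.3 kcal/mol at B3LYP-D3(BJ)/def2-TZVP, a move by +0.1 kcal/mol.

Computed alike, 33 steps of its class show a median move of +0.9 kcal/mol; eight of ten moves range from +0.2 kcal/mol to +2.2 kcal/mol: this step lies under the lower end of that span.

The allowance is larger than the size of the class's median move, +0.9 kcal/mol, and carries more weight; what carries over to a next step computed alike is the barrier at B3LYP-D3(BJ)/def2-SVP plus the class's median, with an allowance of 1.3 kcal/mol, as an estimate of the barrier at B3LYP-D3(BJ)/def2-TZVP: for eight of ten or more of the counted steps the allowance was enough.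

The bare distance between this step's two barriers is 0.1 kcal/mol; after the median is added the sum, 10.1 kcal/mol, stands 0.8 kcal/mol away, within the allowance; on this step the median added makes the miss larger, not smaller; the allowance is the longer of the span's two sides from the median, so a step beyond the end nearer the median can still lie within the allowance.

None of the 33 steps counted is this step.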